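`Cc1ccc(C[S:7][O:1][CH2:9][C:2]#[CH:3])cc1`

Exam question: trace this step along its path from the reactant end to the product end, and give its barrier and the place of its transition state.

At the transition state the reacting atoms form a ring of five atoms: S7, O1, C9, C2 and C3. The step as drawn is `Cc1ccc(C[S:7][O:1][CH2:9][C:2]#[CH:3])cc1>>Cc1ccc(C[S@:7]([CH:3]=[C:2]=[CH2:9])=[O:1])cc1`. The step drawn here, read from left to right, is a [2,3]-sigmatropic rearrangement of a propargylic sulfenate to an allenyl sulfoxide.

On the left, S7 bears a benzyl group whose ring carries a methyl group, and S7 is joined by a single bond to O1. O1 is joined to the methylene carbon C9, C9 to C2, and C2 by a triple bond to the terminal carbon C3, which bears one hydrogen. On the right, the same benzyl group stands on S7, and S7 holds C3 through a new bond. C3, C2 and C9 now form an allene chain, and C9 is a methylene end. The bond C3-S7 forms and the bond C9-O1 breaks. As drawn, O1-S7 and C2-C9 each rise to a double bond, and C3-C2 goes from a triple to a double bond. What the drawing leaves open is the energy of the path and the place of the transition state on it.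

Two conventions apply to the numbers that come. The bond orders are of Wiberg's kind, in the IAO basis and the charges are IAO charges. Barriers are counted from the minimum at the reactant end of the path; unless something else is named they are given in electronic energy, in the gas phase, at B3LYP-D3(BJ)/def2-SVP.

The atoms to watch are S7 and C3, which become bonded, and C9 and O1, which come apart. At 25% of the stretch of the path in which the bonds change the electronic energy at B3LYP-D3(BJ)/def2-SVP in the gas phase is 16.9 kcal/mol above the minimum at the reactant end of the path, with C3-S7 at 2.50 Å (bond order 0.20), C9-O1 at 1.52 Å (0.82).

Where does the transition state lie on this stretch? The transition state comes at 45% of the stretch of the path in which the bonds change. Judged by how far the bond changes have come at the transition state, 48% on average (under 40% early, over 60% late), the transition state is central; the per cent of the stretch says where it lies on the way, which is another measure.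

How high is the climb to the transition state? The calculation gives a barrier in electronic energy above the minimum at the reactant end of the path at B3LYP-D3(BJ)/def2-SVP in the gas phase that comes to 21.3 kcal/mol. Beside it stands a barrier in electronic energy above the minimum at the reactant end of the path at ωB97M-V/def2-TZVP//B3LYP-D3(BJ)/def2-SVP in the gas phase that comes to 22.7 kcal/mol. The path has a single stage.

The four atoms S7, C3, C9 and O1 come up again at a second point of the path. At 50% of the stretch of the path in which the bonds change the electronic energy at B3LYP-D3(BJ)/def2-SVP in the gas phase is 20.9 kcal/mol above the minimum at the reactant end of the path, with C3-S7 at 2.21 Å (bond order 0.49), C9-O1 at 1.89 Å (0.45). The point at 50% of that stretch is not the path's end: its energy stands 18.6 kcal/mol above the minimum at the product end of the path. The step has a 2.3 kcal/mol reaction energy in electronic energy between the minima at the two ends of the path at B3LYP-D3(BJ)/def2-SVP in the gas phase. The def2-SVP basis is too small for the bonds of oxidised sulfur. On the same geometries the more reliable ωB97M-V/def2-TZVP gives this step a reaction energy of -4.6 kcal/mol. In electronic energy the step is therefore downhill, not uphill.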